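Take this step with me: `C/[N+:6]([O-:5])=[CH:4]/c1ccc(Cl)cc1.C[C:3]#[C:2]CO>>C[N:6]1[O:5][C:3](C)=[C:2](CO)[C@H:4]1c1ccc(Cl)cc1`. What sits on the reacting atoms? C4 carries a hydrogen and the chlorophenyl group, and it is double-bonded to N6. N6 carries a methyl group and O5, with a positive formal charge on N6 and a negative one on O5. Across the triple bond, C3 carries a methyl group and C2 a hydroxymethyl group. Which bonds must form? You can read that from the product: C4-C2 forms and O5-C3 forms, so a five-membered ring closes, and C4-N6 drops to a single bond and C2-C3 to a double bond.

The step drawn here, read from left to right, is a 1,3-dipolar cycloaddition of a nitrone to an alkyne.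

Where does an energy come from, then? You need a level, and you need structures. The saddle point and the minima on both sides were optimised at B3LYP-D3(BJ)/def2-SVP, in the gas phase, and every other level here is a single point on those structures. So what barrier does the geometry's own level give, and how far does the number differ from one level to the next? Unless something else is named, an energy here is an electronic energy at B3LYP-D3(BJ)/def2-SVP in the gas phase and a barrier is counted from the separated molecules. The calculation gives the step a 10.4 kcal/mol barrier in electronic energy above the separated molecules at B3LYP-D3(BJ)/def2-SVP in the gas phase. Beside that barrier stands a -46.4 kcal/mol reaction energy in electronic energy between the separate, relaxed molecules of the two sides at B3LYP-D3(BJ)/def2-SVP in the gas phase.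

Take the basis sets next, with the functional of the geometry kept. What do you get from B3LYP-D3(BJ)/6-31G(d)? This single point has a 9.5 kcal/mol barrier in electronic energy above the separated molecules at B3LYP-D3(BJ)/6-31G(d)//B3LYP-D3(BJ)/def2-SVP in the gas phase. With it comes a -47.3 kcal/mol reaction energy in electronic energy between the separate, relaxed molecules of the two sides at B3LYP-D3(BJ)/6-31G(d)//B3LYP-D3(BJ)/def2-SVP in the gas phase. With B3LYP-D3(BJ)/def2-SVP as the reference, B3LYP-D3(BJ)/6-31G(d)//B3LYP-D3(BJ)/def2-SVP moves the barrier, counted from the separated molecules, by no more than 0.9 kcal/mol, in electronic energy in the gas phase: the two values count as about the same.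

And the other basis set? Here the step carries a 15.5 kcal/mol barrier in electronic energy above the separated molecules at B3LYP-D3(BJ)/def2-TZVP//B3LYP-D3(BJ)/def2-SVP in the gas phase. The two sides of the reaction show a -38.6 kcal/mol reaction energy in electronic energy between the separate, relaxed molecules of the two sides at B3LYP-D3(BJ)/def2-TZVP//B3LYP-D3(BJ)/def2-SVP in the gas phase. With B3LYP-D3(BJ)/def2-SVP as the reference, B3LYP-D3(BJ)/def2-TZVP//B3LYP-D3(BJ)/def2-SVP gives a barrier, counted from the separated molecules, that is 5.1 kcal/mol higher, in electronic energy in the gas phase.

Now keep that basis set and go through the functionals, one after another. What does the next one give? You find a 13.8 kcal/mol barrier in electronic energy above the separated molecules at PBE0-D3(BJ)/def2-TZVP//B3LYP-D3(BJ)/def2-SVP in the gas phase. Its companion is a -47.5 kcal/mol reaction energy in electronic energy between the separate, relaxed molecules of the two sides at PBE0-D3(BJ)/def2-TZVP//B3LYP-D3(BJ)/def2-SVP in the gas phase. With B3LYP-D3(BJ)/def2-SVP as the reference, PBE0-D3(BJ)/def2-TZVP//B3LYP-D3(BJ)/def2-SVP gives a barrier, counted from the separated molecules, that is 3.4 kcal/mol higher, in electronic energy in the gas phase.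

Which level is next? The single point there yields a 14.6 kcal/mol barrier in electronic energy above the separated molecules at ωB97M-V/def2-TZVP//B3LYP-D3(BJ)/def2-SVP in the gas phase. For the whole reaction you read a -49.0 kcal/mol reaction energy in electronic energy between the separate, relaxed molecules of the two sides at ωB97M-V/def2-TZVP//B3LYP-D3(BJ)/def2-SVP in the gas phase. With B3LYP-D3(BJ)/def2-SVP as the reference, ωB97M-V/def2-TZVP//B3LYP-D3(BJ)/def2-SVP gives a barrier, counted from the separated molecules, that is 4.2 kcal/mol higher, in electronic energy in the gas phase.

One level remains. On these structures it has a 17.7 kcal/mol barrier in electronic energy above the separated molecules at ωB97X-D/def2-TZVP//B3LYP-D3(BJ)/def2-SVP in the gas phase. Next to that you have a -45.9 kcal/mol reaction energy in electronic energy between the separate, relaxed molecules of the two sides at ωB97X-D/def2-TZVP//B3LYP-D3(BJ)/def2-SVP in the gas phase. With B3LYP-D3(BJ)/def2-SVP as the reference, ωB97X-D/def2-TZVP//B3LYP-D3(BJ)/def2-SVP gives a barrier, counted from the separated molecules, that is 7.3 kcal/mol higher, in electronic energy in the gas phase.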